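Look at the drawn reaction before anything else, class: `COC(=O)[C@@H]([C@H]1OC(=O)C(c2ccc([N+](=O)[O-])cc2)=C1O)[OH:3].CC(C)[C:2](=O)[n+:1]1ccc(N2CCCC2)cc1.C[C:7](=O)[O-:6]>>COC(=O)[C@@H]([C@H]1OC(=O)C(c2ccc([N+](=O)[O-])cc2)=C1O)[O:3][C:2](=O)C(C)C.C[C:7](=O)[OH:6].c1c[n:1]ccc1N1CCCC1`. On the left you have the substrate, whose O3 carries H3 as a hydroxyl group, on a carbon that also bears the ester group and the ring. Beside it you see the isobutyryl pyrrolidinopyridinium, where the carbonyl carbon C2 is bonded to the ring nitrogen N1, and N1 bears the positive charge. The acetate brings the negative charge, on O6. On the right, O3 is bonded to C2, the former H3 sits on O6, and N1 is a neutral pyridine nitrogen. What has to change? O3-C2 and H3-O6 form, while C2-N1 and O3-H3 break. As drawn, the step is an acyl transfer from an acyl pyridinium ion to an alcohol, with a carboxylate taking the proton.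

What would you guess from that alone? The forecaster had the structures, the changing bonds, the method and the questions, and no number. It expected the reactants to lie as a tightly bound ion pair. The forecaster reasoned that part of the electrostatic stabilisation would have to be given up as charge moved. It judged the acyl pyridinium a strong electrophile. Neutralising the ion pair should release plenty of energy, and that release should work to keep the barrier down. The forecaster argued that the cost of distorting the tight ion pair would keep the barrier from vanishing. And the bonds? Acetate should be a very strong base in the gas phase, so O3-H3 should be clearly stretched. The forecaster pictured a tetrahedral-like carbon at C2. It thought the electron-rich pyridine a less eager leaving group. C2-N1 should be lengthened, but the pyridine should not have departed.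

Now to the calculation. The coordinates and energies are those of OrbMol v2, which is a neural network potential. The potential aims to copy ωB97M-V with def2-TZVPD. A small network taught on like steps at the potential's target DFT level adjusted the electronic energies and left the geometries unchanged. The zero is the reactant-side minimum, in gas-phase electronic energy; in that minimum the molecules lie together as one complex.

How high is the step, then? The climb comes out as a 14.2 kcal/mol barrier. The blind forecast of 13.0 kcal/mol for the barrier lies 1.2 kcal/mol under the calculated value. Beside it stands an energy of reaction of -10.4 kcal/mol, between the path's two minima, with the products still together as one complex. Only one starting arrangement and conformer of the partners was followed.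

Turn now to the bonds themselves. Wiberg bond orders were taken from GFN2-xTB. What do the forming bonds show? You find O3-C2 with a bond order of 0.33 at the transition state and H3-O6 with a bond order of 0.61. The two bonds that break have C2-N1 with a bond order of 0.82 and O3-H3 with a bond order of 0.21. On the acetate you read C7-O6 with a bond order of 1.30.

As for lengths, the forming bonds come to O3-C2 at 1.97 Å in the transition state and H3-O6 at 1.08 Å at the transition state. You can set those beside O3-C2 measuring 1.36 Å at the end of the path and H3-O6 at 0.97 Å in the path's last minimum.

What about C2-N1? The computation yields C2-N1 measuring 1.47 Å at the reactant end and C2-N1 at 1.53 Å at the transition state. The guess of 1.75 Å for C2-N1 is 0.22 Å longer than the calculated value.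

And the hydroxyl bond? Here you read O3-H3 at 0.99 Å in the path's first minimum and O3-H3 at 1.40 Å at the saddle. The forecast of 1.20 Å for O3-H3 is 0.20 Å shorter than the calculated value. The electronic energies hold no zero-point energy, while a hydrogen moves in this step. Not drawn is a hydrogen bond at all three points, from a hydroxyl hydrogen that stays on its atom to an oxygen (one bond from C7). The path ends with the pyridine off the carbon, and a shallow adduct in between cannot be ruled out at the reference level.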